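Question: what changes in the step `NC(=O)/[C:9](O)=[C:4](/[NH2:7])[CH3:5]>>NC(=O)[C:9](O)([C-:4]=[NH2+:7])[CH3:5]`, and what barrier does the calculation assign to it?

Answer: C4 of `[CH3:5]/[C:4]([NH2:7])=[C:9](/O)C(N)=O` carries a methyl group, C5, and an amino group, N7, while C9, joined to C4 by the drawn double bond, carries a hydroxyl group and a carboxamide group. By its class are meant the steps of two public data sets, computed anew, that share its pattern of bonds formed, broken and changed in order between the same elements.

The reactant is a neutral alkene with four groups on its double bond and no hydrogen on either alkene carbon. The two alkene carbons are the reacting centres, and the methyl group is the group that changes its place: it is bonded to C4 in the reactant and to C9 in the product, with its three hydrogens in place. The bond C5-C4 breaks and the new bond C5-C9 forms, which makes the step a methyl shift between neighbouring carbons. The double bond C9-C4 drops to a single bond, and C4-N7 rises to a double bond. No hydrogen changes place: the amino group keeps both its hydrogens, the hydroxyl group keeps its own, and the carboxamide group is drawn unchanged on C9. At the saddle point three of the four labelled atoms, C4, C5 and C9, form a ring, and a bond that changes, C4-N7, lies outside it. In the product `[CH3:5][C:9](O)([C-:4]=[NH2+:7])C(N)=O`, C9 is a saturated carbon bearing the hydroxyl, carboxamide and methyl groups along with C4. C4 has two neighbours, C9 and N7, and a formal negative charge, and N7 bears two hydrogens and a formal positive charge.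

Gas phase, electronic energies, barriers from the minimum at the reactant end of the path; the geometries come from B3LYP-D3(BJ)/def2-SVP. From B3LYP/def2-SVP to B3LYP-D3(BJ)/def2-SVP this step's barrier goes from 67.4 kcal/mol to 67.0 kcal/mol: by -0.4 kcal/mol. Of its class 116 steps are computed alike: for them that move has a median of -0.1 kcal/mol, and eight of ten lie between -0.6 kcal/mol and +0.3 kcal/mol: this step lies inside that span. A small median move, -0.1 kcal/mol: what counts on a next step of this class computed alike is the allowance, 0.5 kcal/mol around the barrier at B3LYP/def2-SVP with the median added: it held in eight of ten or more of these steps. For this step too the sum came within the allowance: 67.3 kcal/mol, 0.3 kcal/mol from its barrier at B3LYP-D3(BJ)/def2-SVP; taken as it is, the barrier at B3LYP/def2-SVP misses that at B3LYP-D3(BJ)/def2-SVP by 0.4 kcal/mol; this step is itself among the 116 steps counted.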